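Two bonds have to be made and one broken, and a fourth changes its order, all of which can be read straight off the drawn reaction, `[H]/N=C\C(=N/[H])[N:7]=[O:2].[OH2:6]>>[H]/N=C\C(=N/[H])[N:7]([OH:2])[OH:6]`. N7-O6 forms and O2-H6 forms, O6-H6 breaks, and N7-O2 drops to a single bond. In plain words, water adds across the double bond between N7 and O2: its oxygen O6 goes onto N7, and its hydrogen H6 goes over to O2. The product carries two hydroxyl groups on N7. At the saddle point, the reacting atoms N7, O6, H6 and O2 form a ring of four atoms.

That saddle point and the minima on both sides were optimised at B3LYP-D3(BJ)/def2-SVP in gas phase, and every other level here is a single point on those geometries. A barrier is always a barrier at some level, so anyone planning around this step needs to see it at each level on offer. How high is it at the level of the geometries? What do the two other levels give? And how many kilocalories separate each of them from the geometry's own level?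

Throughout, energies are given in electronic energy at B3LYP-D3(BJ)/def2-SVP in the gas phase, unless something else is named, and a barrier is counted from the separated molecules. For the level of the geometries, the calculation arrives at a 42.0 kcal/mol barrier in electronic energy above the separated molecules at B3LYP-D3(BJ)/def2-SVP in the gas phase. Leaving the dispersion term out of the same treatment gives a 44.1 kcal/mol barrier in electronic energy above the separated molecules at B3LYP/def2-SVP//B3LYP-D3(BJ)/def2-SVP in the gas phase. Another functional with another basis set comes out at a 49.2 kcal/mol barrier in electronic energy above the separated molecules at M06-2X/def2-TZVP//B3LYP-D3(BJ)/def2-SVP in the gas phase.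

Now for the gaps, in the same order. Start with the dispersion term: at B3LYP-D3(BJ)/def2-SVP, in electronic energy, the D3(BJ) dispersion term lowers the barrier, counted from the separated molecules, by 2.1 kcal/mol. Then the remaining level: set against B3LYP-D3(BJ)/def2-SVP, M06-2X/def2-TZVP//B3LYP-D3(BJ)/def2-SVP raises the barrier, counted from the separated molecules, by 7.2 kcal/mol, both in electronic energy in the gas phase.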